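Student: What actually happens to the azide group in this reaction: `CC(C)[C:2]1=[CH:9]CCC[C@H:4]1[N:3]=[N+:8]=[N-:1]>>CC(C)[C:2]1=[CH:4]CCC[C@@H:9]1[N:1]=[N+:8]=[N-:3]`?

Tutor: Let's start with the drawing and see what sits where. The ring holds six carbon atoms. C2 carries the isopropyl group and is double-bonded to C9, which carries one hydrogen. C4 is bonded to C2, carries one hydrogen and holds the azide group through N3. N8 is the central nitrogen and N1 the terminal one. On the right of the arrow, the azide group hangs on C9 through N1, and the ring double bond lies between C2 and C4. So N1-C9 forms and N3-C4 breaks, while C2-C9 drops to a single bond and C4-C2 rises to a double bond. As drawn, from left to right, this step is a [3,3]-sigmatropic shift of an allylic azide (Winstein rearrangement). The two sides of this step are mirror images of one molecule, which a drawing without stereo marks does not show: the step is degenerate.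

The drawing leaves several questions open. Does anything stop along the way? How long are the two reacting bonds at the saddle point, and how far has each come? Taking the path itself, the path has a single stage. The saddle point shows N1-C9 at 2.17 Å and N3-C4 at 2.20 Å at the transition state. For comparison, the two ends of the path have an N3-C4 distance of 1.50 Å at the reactant end of the path and an N1-C9 distance of 1.50 Å at the product end of the path.

To follow the bonds further, we need one definition: by bond order is meant the Wiberg bond order in the IAO basis, by charge the IAO charge, at B3LYP-D3(BJ)/def2-SVP. In the calculation, N1-C9 stands at 34% of its change in bond order at the transition state, and N3-C4 stands at 68% of its change in bond order. As for the sequence, along the path N1-C9 lags behind N3-C4. Within the three allyl carbons, the saddle point has C4-C2 with a bond order of 1.43 at the transition state and C2-C9 with a bond order of 1.41. Where does this point lie between the two ends? The two forming and breaking bonds have made 51% of their change in bond order on average, and this is a central transition state.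

Now, how high is the climb? Energies are given in electronic energy at ωB97M-V/def2-TZVP//B3LYP-D3(BJ)/def2-SVP in the gas phase, unless something else is named, and a barrier is counted from the reactant at its lowest located minimum. The calculation gives a 26.6 kcal/mol barrier in electronic energy above the reactant at its lowest located minimum at ωB97M-V/def2-TZVP//B3LYP-D3(BJ)/def2-SVP in the gas phase. And where does the step end? The two sides are separated by a 0.0 kcal/mol reaction energy in electronic energy between the separate, relaxed molecules of the two sides at ωB97M-V/def2-TZVP//B3LYP-D3(BJ)/def2-SVP in the gas phase.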